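`COC(=O)[C:2]1=[C:7](OC)[CH2:9][S:3](=O)(=O)[CH2:1]1>>COC(=O)[C:2]([C:7](OC)=[CH2:9])=[CH2:1].O=[S:3]=O`

`CO[C:2]1=[C:7](OC)[CH2:9][S:3](=O)(=O)[CH2:1]1>>CO[C:2]([C:7](OC)=[CH2:9])=[CH2:1].O=[S:3]=O`

Read from left to right, both reactions drawn here are of one class: each is a cheletropic loss of sulfur dioxide from a 3-sulfolene to a diene.

The methoxycarbonyl member and the methoxy member differ at one position: C2 bears a methoxycarbonyl group in the methoxycarbonyl member and a methoxy group in the methoxy member. Each reactant is a five-membered ring of C1, C2, C7, C9 and S3, with a double bond between C2 and C7. S3 is a sulfur atom that carries two oxygen atoms by double bonds, and its ring neighbours are the methylene carbons C1 and C9. C7 bears a methoxy group in both members. In both reactions, two bonds break, C9-S3 and C1-S3, and no bond forms between atoms that were unbonded. As drawn, C9-C7 rises to a double bond, C2-C1 rises to a double bond and C7-C2 drops to a single bond. The group that varies stands next to a reacting atom: C2 has no bond to S3, and it is directly bonded to C1, one of the two carbons that part from sulfur. The products are sulfur dioxide, made up of S3 and its two oxygen atoms, and an open-chain diene with the carbon sequence C1, C2, C7, C9, in which C1 and C9 are methylene ends.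

Both members' barriers are counted from the reactant at its lowest located minimum; each structure is the one optimised in the gas phase, and the solvent model is laid on it by a single point; which barrier is the lower is said only for gaps over 1.0 kcal/mol; electronic energy and the level B3LYP-D3(BJ)/def2-SVP hold for every barrier here.

In the gas phase, the methoxycarbonyl member has a barrier of 20.0 kcal/mol and the methoxy member one of 19.6 kcal/mol: the two lie 0.4 kcal/mol apart, too close to call.

In a conductor-like polarizable continuum model of acetonitrile the barrier is 21.4 kcal/mol for the methoxycarbonyl member and 18.3 kcal/mol for the methoxy member: the methoxy member has the lower one, by 3.1 kcal/mol.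

With the change of medium the methoxycarbonyl member's barrier moves by +1.4 kcal/mol and the methoxy member's by -1.3 kcal/mol; the methoxy member's barrier less the methoxycarbonyl member's makes a gap of -0.4 kcal/mol before the change and of -3.1 kcal/mol after, a move of 2.7 kcal/mol.

Among 397 counted pairs that 293 reactions of the class form, the sizes of the moves have these medians: 0.9 kcal/mol for a barrier, 0.7 kcal/mol for a gap; for eight of ten gaps the move is 1.5 kcal/mol or less; among the 225 pairs with a called gap in the gas phase the order is the same in the conductor-like model of acetonitrile for 173, the other way round for 1 and too close to call for 51; this pair is among those counted.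

For a further pair of this class, the gap in the conductor-like model of acetonitrile is estimated as the gap in the gas phase, plus or minus 1.5 kcal/mol in eight cases of ten; a barrier by itself moves by 0.9 kcal/mol in the median, more than a gap (0.7 kcal/mol) but less than twice as far; how true the continuum model is lies outside these numbers.

Here the gap moves by 2.7 kcal/mol and so lies beyond the 1.5 kcal/mol that eight of ten keep; too close to call in the gas phase, the pair's order is called in the conductor-like model of acetonitrile: the methoxy member has the lower barrier.

How often such an estimate holds was counted on some computed cases of the class; for further cases it may hold less often.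

With the geometries unchanged, a better level, ωB97M-V/def2-TZVP, gives gas-phase barriers of 33.6 kcal/mol for the methoxycarbonyl member and 32.2 kcal/mol for the methoxy member. By those values the methoxy member has the lower barrier.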